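`C[C:1](C)=[N+:6]=[N-:7].C/[CH:9]=[CH:2]/C>>C[C:1]1(C)[N:6]=[N:7][C@H:2](C)[C@H:9]1C`

`C[C:1](C)=[N+:6]=[N-:7].CS/[CH:2]=[CH:9]/C>>CS[C@@H:2]1[N:7]=[N:6][C:1](C)(C)[C@H:9]1C`

The two reactions drawn here belong to one class: read from left to right, each is a 1,3-dipolar cycloaddition of a diazo compound to an alkene.

The methyl member and the methylthio member start from the same diazo compound: a carbon, C1, carrying two methyl groups and doubly bonded to N6, with N7 at the end of the chain. N6 has the formal positive charge and N7 the formal negative one. Each alkene has a trans double bond between C9 and C2, and C9 carries a methyl group in both. The bond changes are shared as well. C1-C9 forms at one end of the diazo unit, and N7-C2 forms at the other. C9-C2 drops to a single bond, and so does C1-N6. No atom leaves in either reaction.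

The one change stands on C2. In the methyl member C2 carries a methyl group; in the methylthio member it carries a methylthio group, attached through sulfur. Either way, the group is attached directly to a reacting atom, the carbon that takes the new bond to N7.

Each product is a five-membered ring of C1, N6, N7, C2 and C9, with a double bond between the two nitrogens. C1 keeps both its methyl groups, and C2 and C9 are drawn as stereocentres.

At 1.0 kcal/mol or less a gap counts as too close to call; the kind of energy and the medium stay the same throughout: electronic energy, in the gas phase; no structure is optimised anew for either level: the geometries are those of B3LYP-D3(BJ)/def2-SVP; for either member a barrier is the height above the separated molecules.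

At B3LYP-D3(BJ)/def2-SVP the calculation gives 12.2 kcal/mol for the methyl member and 9.3 kcal/mol for the methylthio member; between the two lies a gap of 2.9 kcal/mol, the methylthio member being the lower.

The methyl member comes to a barrier of 15.3 kcal/mol at ωB97M-V/def2-TZVP, the methylthio member to one of 13.1 kcal/mol, a gap of 2.2 kcal/mol with the methylthio member as the lower.

Between B3LYP-D3(BJ)/def2-SVP and ωB97M-V/def2-TZVP the two barriers move by +3.1 kcal/mol (the methyl member) and +3.8 kcal/mol (the methylthio member); the gap, the methylthio member's barrier less the methyl member's, goes from -2.9 kcal/mol to -2.2 kcal/mol: a move of 0.7 kcal/mol.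

With 122 pairs of 139 reactions of this class counted, the same change of level moves a barrier by 3.6 kcal/mol in the median and a pair's gap by 0.3 kcal/mol, sizes without sign; eight of ten gaps move by 0.6 kcal/mol or less; the order that is called at B3LYP-D3(BJ)/def2-SVP, in 102 pairs, stands at ωB97M-V/def2-TZVP in 99, is turned round in none and is too close to call in 3; this pair is among those counted.

Turning to a further pair of the class, carry the gap over from B3LYP-D3(BJ)/def2-SVP to ωB97M-V/def2-TZVP unchanged and allow 0.6 kcal/mol, which covers eight cases of ten; against a gap's 0.3 kcal/mol, a barrier's own median move is 3.6 kcal/mol: twice as much or more; these numbers are on the change of level alone, not on how true either level is.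

For this pair the gap's move is 0.7 kcal/mol: beyond the 0.6 kcal/mol of eight in ten; the order of the two holds, with the methylthio member the lower at B3LYP-D3(BJ)/def2-SVP as at ωB97M-V/def2-TZVP.

How often such an estimate holds was counted on some computed cases of the class; for further cases it may hold less often.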